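`C=[CH:5][NH:9][C:4](N)=[O:8]`

What sits on the reacting atoms? C4 carries an amino group, a double bond to O8 and a single bond to N9. N9 bears one hydrogen and C5, and C5 is the inner carbon of a vinyl group, with a methylene end beyond it. The step as drawn is `C=[CH:5][NH:9][C:4](N)=[O:8]>>[H]/[N:9]=[C:4](\N)[O:8][CH:5]=C`.

Which bonds change? C5-O8 forms and C5-N9 breaks. C4-N9 rises to a double bond, and C4-O8 drops to a single bond. The amino group, the methylene end and the hydrogen on N9 all keep their places, so the vinyl group is the one thing that moves, from N9 to O8. At the transition state the reacting atoms form a ring of four atoms.

What would one expect from these structures alone? The forecaster reasoned that a migration of carbon across four centres would overlap poorly. It reasoned that the vinyl carbon would have to pass through a position twisted away from conjugation with either heteroatom. The forecaster judged that the amino group on C4 would soften the barrier a little. From these points the forecaster inferred a figure for the barrier.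

The forecaster thought that turning the urea carbonyl into a carbon-nitrogen double bond and an enol ether would be uphill, so the transition state should resemble the product. That would make it a late transition state, with C5-N9 largely gone and C5-O8 substantially formed. The forecaster reasoned that both changes would take place at C5 within one tight ring, and it expected neither bond to run clearly ahead of the other. The path should pass through one transition state in a single stage.

How are heights and bonds counted from here on? Barriers are counted from the minimum at the reactant end of the path; unless something else is named they are given in electronic energy, in the gas phase, at B3LYP-D3(BJ)/def2-SVP. For the changing bonds, the bond orders are of Wiberg's kind, in the IAO basis.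

What is there to look at near the reactant end? C5 stands between N9 and O8, and its two distances describe the step. At 1% of the stretch of the path in which the bonds change the electronic energy at B3LYP-D3(BJ)/def2-SVP in the gas phase is 14.0 kcal/mol above the minimum at the reactant end of the path, with C5-O8 at 2.43 Å (bond order 0.01), C5-N9 at 1.44 Å (0.99).

How high is the top of the climb? The calculation puts it at a 69.2 kcal/mol barrier in electronic energy above the minimum at the reactant end of the path at B3LYP-D3(BJ)/def2-SVP in the gas phase. Beside it stands a 66.4 kcal/mol barrier in electronic energy above the minimum at the reactant end of the path at ωB97M-V/def2-TZVP//B3LYP-D3(BJ)/def2-SVP in the gas phase. On the height of the climb, the blind forecast of 47.0 kcal/mol for the barrier in electronic energy above the minimum at the reactant end of the path at B3LYP-D3(BJ)/def2-SVP in the gas phase came out 22.2 kcal/mol too low.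

Where on the path does the top lie, and what does the molecule look like there? The transition state lies at 61% of the stretch of the path in which the bonds change. The two distances at C5 are again the thing to read. At 61% of the stretch of the path in which the bonds change the electronic energy at B3LYP-D3(BJ)/def2-SVP in the gas phase is 69.2 kcal/mol above the minimum at the reactant end of the path, with C5-O8 at 1.73 Å (bond order 0.55), C5-N9 at 1.84 Å (0.52). The blind forecast that the transition state would be late does not hold: judged by how far the bond changes have come, the transition state is central.

Do the two bonds at C5 change in one sweep or in turn? At the transition state, C5-O8 and C5-N9 are about equally far along. Over the whole stretch, C5-O8 reaches half of its change at 59% of the stretch of the path in which the bonds change, and C5-N9 reaches half of its change at 60% of that stretch. As for the sequence, the blind forecast that the two bonds would change together along the path is left without a verdict here.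

How many stages does the path have? The forecast that the path would run in one stage holds: the path has a single stage.

What remains to be seen on the far side of the top? The same two distances at C5 tell it. At 97% of the stretch of the path in which the bonds change the electronic energy at B3LYP-D3(BJ)/def2-SVP in the gas phase is 38.5 kcal/mol above the minimum at the reactant end of the path, with C5-O8 at 1.43 Å (bond order 0.93), C5-N9 at 2.25 Å (0.05). The point at 97% of that stretch is not the path's end: its energy stands 16.1 kcal/mol above the minimum at the product end of the path. The step as a whole comes to a 22.4 kcal/mol reaction energy in electronic energy between the minima at the two ends of the path at B3LYP-D3(BJ)/def2-SVP in the gas phase.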